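In `O=c1o[cH:9][cH:7][cH:8][c:4]1C(F)(F)F.CS[C:3]#[CH:2]>>CS[C:3]1=[CH:2][C@H:9]2OC(=O)[C@:4]1(C(F)(F)F)[CH:8]=[CH:7]2`, which bonds change, and how much does the barrier of this step depend on the level of theory?

The step drawn here, read from left to right, is a Diels-Alder reaction of a 2-pyrone with an alkyne. Two bonds have to form, C4-C3 and C9-C2, and no bond breaks. Everything else that changes is the order of bonds already present. The pyrone `O=c1o[cH:9][cH:7][cH:8][c:4]1C(F)(F)F` is a six-membered ring of one oxygen and five carbons. Going round from the ring oxygen, you pass C9, C7, C8, C4 and the carbonyl carbon, which closes the ring back to that oxygen. C9, C7 and C8 each carry a hydrogen, and C4 carries the trifluoromethyl group. C9 and C4 are separated by two ring atoms on either side: C7 and C8 on one, the ring oxygen and the carbonyl carbon on the other.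

The alkyne `CS[C:3]#[CH:2]` has a triple bond between C3 and C2. C3 bears a methylthio group, and C2 bears a hydrogen. C3, the carbon with the sulfur, joins C4, the carbon with the trifluoromethyl group. C2, the terminal carbon, joins C9, the carbon next to the ring oxygen. Within the pyrone ring, C4-C8 and C7-C9 each drop to a single bond, and C8-C7 rises to a double bond. C3-C2 changes from a triple to a double bond.

New in the product `CS[C:3]1=[CH:2][C@H:9]2OC(=O)[C@:4]1(C(F)(F)F)[CH:8]=[CH:7]2` is a six-membered carbon ring through C4, C3, C2, C9, C7 and C8, bridged between C4 and C9 by the ring oxygen and the carbonyl carbon. C4 now bears the trifluoromethyl group, the carbonyl carbon, C8 and C3, and C9 bears its hydrogen, the ring oxygen, C7 and C2.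

The geometries come from B3LYP-D3(BJ)/def2-SVP; the barriers, electronic energies in the gas phase, count from the separated molecules. The barrier of this step: 23.9 kcal/mol at B3LYP/def2-SVP; 14.7 kcal/mol at B3LYP-D3(BJ)/def2-SVP; the move, -9.2 kcal/mol. In its class, 163 steps computed alike, the same change comes to -9.9 kcal/mol in the median and to between -11.0 kcal/mol and -8.7 kcal/mol in eight of ten: this step lies inside that span. The barrier at B3LYP/def2-SVP with the class's median added came within 1.2 kcal/mol of the barrier at B3LYP-D3(BJ)/def2-SVP in eight of ten or more of these steps: allow for as much on a next step of the class. On this step itself 23.9 kcal/mol with the median added gives 14.0 kcal/mol, 0.7 kcal/mol from the 14.7 kcal/mol at B3LYP-D3(BJ)/def2-SVP: within that allowance; without the median added the miss is 9.2 kcal/mol; this step is itself among the 163 steps counted. B3LYP-D3(BJ)/def2-SVP puts this step's barrier too low: on the same geometries ωB97M-V/def2-TZVP gives 23.2 kcal/mol.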